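The one bond that has to be broken in `C[C:2]1=[CH:5][C:6](=O)[C@H:9]1c1ccco1>>C/[C:2]([CH:5]=[C:6]=O)=[CH:9]\c1ccco1` is C6-C9, and the other bonds of the step are drawn as changes of order among the same atoms. As drawn, from left to right, this step is an electrocyclic ring opening of a cyclobutenone to a vinylketene. The reactant is a four-membered carbocycle of C2, C5, C6 and C9. C2 carries the methyl group and is double-bonded to C5, which bears a single hydrogen. C6 is the carbonyl carbon of the ring, bonded to C5 and to C9. C9 is the one stereocentre of the molecule: it bears a hydrogen and a furan ring joined through the carbon next to the furan oxygen, and it closes the ring by its bond to C2. When C6-C9 breaks, the ring is lost. In the open chain of the product, C2-C9 rises to a double bond, C5-C2 drops to a single bond and C6-C5 rises to a double bond. C6 now bears C5 and its oxygen as the ketene carbon, and the new double bond at C9 is drawn with the furan ring cis to the methyl group. On geometries from B3LYP-D3(BJ)/def2-SVP throughout: electronic energies in the gas phase, with barriers from the minimum at the reactant end of the path. Between B3LYP/def2-SVP and B3LYP-D3(BJ)/def2-SVP this step's barrier moves by -0.3 kcal/mol: from 19.4 kcal/mol to 19.1 kcal/mol. In its class, 96 steps computed alike, the same change comes to -0.6 kcal/mol in the median and to between -1.0 kcal/mol and -0.3 kcal/mol in eight of ten: this step lies at the upper edge of that span. For a next step computed alike expect the barrier at B3LYP-D3(BJ)/def2-SVP within 0.4 kcal/mol of its barrier at B3LYP/def2-SVP plus the class's median: eight of ten or more of the counted steps lay inside. Taken as it is, this step's barrier at B3LYP/def2-SVP misses the one at B3LYP-D3(BJ)/def2-SVP by 0.3 kcal/mol; adding the median gives 18.8 kcal/mol and leaves 0.3 kcal/mol: within the allowance. This step belongs to the 96 steps counted.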